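`C=CC[N:8]=[N+:2]=[N-:4].c1cc([C:1]#[CH:7])co1`

Study notes, azide plus alkyne. The ring to keep my eye on has five atoms: N8, N2 and N4 from the azide, C1 and C7 from the alkyne. Both new bonds close inside it. The step as drawn: `C=CC[N:8]=[N+:2]=[N-:4].c1cc([C:1]#[CH:7])co1>>C=CC[n:8]1[n:2][n:4][c:1](-c2ccoc2)[cH:7]1`.

The step drawn here, read from left to right, is a 1,3-dipolar cycloaddition of an azide to an alkyne.

Reading the left side: the azide `C=CC[N:8]=[N+:2]=[N-:4]` is a chain of three nitrogens. N8 is the one carrying the carbon chain with the terminal alkene, N2 is the middle nitrogen with the formal plus charge, and N4 is the end nitrogen with the formal minus charge. The alkyne `[CH:7]#[C:1]c1ccoc1` has C7 as its end carbon, with the hydrogen on it, and C1 as the inner carbon, which carries the furan ring. C7-C1 is drawn as a triple bond. On the right side, `C=CC[n:8]1[cH:7][c:1](-c2ccoc2)[n:4][n:2]1`, the same five atoms are one ring: N8 is joined to C7, and N4 is joined to C1. So two bonds form, N8-C7 and N4-C1. C7 keeps its hydrogen, and C1 keeps the furan ring, now attached to the new ring. The alkene on the chain stays as drawn, outside the ring of reacting atoms.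

Two conventions to keep straight. The bond orders are of Wiberg's kind, in the IAO basis and the charges are IAO charges. Also, energies are given in electronic energy at B3LYP-D3(BJ)/def2-SVP in the gas phase and a barrier is counted from the complex of the two partners, unless something else is named.

The pairs to read are N8-C7 and N4-C1: at 4% of the stretch of the path in which the bonds change, the electronic energy at B3LYP-D3(BJ)/def2-SVP in the gas phase is 13.5 kcal/mol above the complex of the two partners, with N8-C7 at 2.41 Å (bond order 0.09), N4-C1 at 2.55 Å (0.07).

Where does the transition state lie? The transition state is reached at 30% of the stretch of the path in which the bonds change. How high does it stand? The calculation gives a barrier of 18.7 kcal/mol at B3LYP-D3(BJ)/def2-SVP in the gas phase, in electronic energy, above the complex of the two partners. Beside it goes a barrier of 23.0 kcal/mol at ωB97M-V/def2-TZVP//B3LYP-D3(BJ)/def2-SVP in the gas phase, in electronic energy, above the complex of the two partners. How far have N8-C7 and N4-C1 got at that saddle point? At the transition state, N8-C7 and N4-C1 are about equally far along. And how far in terms of bond order? The two forming bonds have made 22% of their change in bond order at the transition state, on average: by that measure (under 40% early, over 60% late) it is early; where it lies on the way, in per cent of the stretch, is another measure.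

Do N8-C7 and N4-C1 change together or one after the other? Along the path N8-C7 and N4-C1 change together. Along the path the bonds change in one stage. Where does each of them reach its midpoint? N8-C7 is half changed at 53% of the stretch of the path in which the bonds change, and N4-C1 is half changed at 56% of that stretch.

Now N8-C7 and N4-C1 once more, on the other side of the saddle point: at 75% of the stretch of the path in which the bonds change, the electronic energy at B3LYP-D3(BJ)/def2-SVP in the gas phase is 20.6 kcal/mol below the complex of the two partners, with N8-C7 at 1.65 Å (bond order 0.94), N4-C1 at 1.71 Å (0.93).

Keep in mind: the point at 75% of that stretch is not the path's end: its energy stands 49.0 kcal/mol above the minimum at the product end of the path. Overall the step has a -69.6 kcal/mol reaction energy at B3LYP-D3(BJ)/def2-SVP in the gas phase, in electronic energy, between the minima at the two ends of the path.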